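`CC(=O)[C:5]#[N+:9][S-:6].CCS(=O)(=O)[C:4]#[N:1]`

What does this step join, atom by atom, and what stands at the reacting atoms? With an acetyl group on C5 and an ethylsulfonyl group on C4, the reaction reads `CC(=O)[C:5]#[N+:9][S-:6].CCS(=O)(=O)[C:4]#[N:1]>>CCS(=O)(=O)[c:4]1[s:6][n:9][c:5](C(C)=O)[n:1]1`. As drawn, from left to right, this step is a 1,3-dipolar cycloaddition of a nitrile sulfide to a nitrile. The nitrile sulfide, `CC(=O)[C:5]#[N+:9][S-:6]`, is a chain of three atoms, C5, N9 and S6, with a triple bond C5-N9, a formal positive charge on N9 and a formal negative charge on S6. The carbonyl carbon of the acetyl group is bonded directly to C5. The nitrile, `CCS(=O)(=O)[C:4]#[N:1]`, has C4 joined to N1 by a triple bond, and C4 is bonded to the sulfonyl sulfur, which carries two oxygens and the ethyl group. S6 and N1 are the bare ends of their molecules: neither carries a substituent. The product side holds one molecule, `CCS(=O)(=O)[c:4]1[n:1][c:5](C(C)=O)[n:9][s:6]1`, a neutral five-membered ring made of C4, S6, N9, C5 and N1. Two bonds form: C5-N1 is new at one end of the dipole, and S6-C4 is new at the other. As drawn, no bond breaks. C5-N9 and N1-C4, each triple on the reactant side, stand as ring bonds in the product and are triple no longer. Electronic energies in the gas phase are used throughout; by reaction energy is meant the difference between the separate, relaxed molecules of the two sides; only the level of the energy changes: the geometries are those of B3LYP-D3(BJ)/def2-SVP. This step's reaction energy is -54.2 kcal/mol at B3LYP/def2-SVP and -62.0 kcal/mol at B3LYP-D3(BJ)/def2-SVP; the shift is -7.8 kcal/mol. Among the 61 steps counted for this class, the median shift is -7.0 kcal/mol and eight of ten fall between -7.8 kcal/mol and -5.9 kcal/mol; among those counted, this step lies at the lower end of that span. For a further step in this class, the class's rule gives its reaction energy at B3LYP-D3(BJ)/def2-SVP as the one at B3LYP/def2-SVP less 7.0 kcal/mol, usually to within 1.1 kcal/mol, that span's farthest reach from its median; such a margin covers the move from one level to the other and says nothing of the error left at the second. For this step the rule yields -54.2 kcal/mol less 7.0 kcal/mol, that is -61.2 kcal/mol; at B3LYP-D3(BJ)/def2-SVP the calculation gives -62.0 kcal/mol, a gap of 0.8 kcal/mol, inside the margin.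

How often such an estimate holds was counted on some computed cases of the class; for further cases it may hold less often.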